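In `O=[C:4]=[CH2:7].C[C:3]#[C:9]c1ccco1>>C[C:3]1=[C:9](c2ccco2)[C:4](=O)[CH2:7]1` two bonds have to be made, C7-C3 and C4-C9, and none has to be broken outright: C7-C4 drops to a single bond and C9-C3 drops to a double bond. As drawn, from left to right, this step is a [2+2] cycloaddition of a ketene with an alkyne to a cyclobutenone. The ketene `O=[C:4]=[CH2:7]` brings a chain of three atoms: an oxygen doubly bonded to C4, and C4 doubly bonded to C7. C7 is a methylene end and carries two hydrogens, while C4 carries no hydrogen and has the oxygen and C7 as its two neighbours. In the alkyne `C[C:3]#[C:9]c1ccco1`, C3 and C9 are joined by a triple bond. C3 bears a methyl group, and C9 bears a furan ring, attached through the ring carbon next to the furan oxygen. That five-membered ring holds four carbons and one oxygen, and none of its atoms carries a label. In the cyclobutenone `C[C:3]1=[C:9](c2ccco2)[C:4](=O)[CH2:7]1` the four labelled carbons make up a four-membered ring, running from C3 to C9, from C9 to C4, from C4 to C7 and from C7 back to C3. Each reactant gives two neighbouring ring atoms: C4 and C7 come from the ketene, C3 and C9 from the alkyne. The new bond C7-C3 joins the methylene end of the ketene to the alkyne carbon with the methyl group. The new bond C4-C9 joins the ketene carbon with the oxygen to the alkyne carbon with the furan ring. Every substituent stays where it stood: the oxygen on C4, now as a ring ketone carbonyl group, the two hydrogens on C7, now a ring methylene, the methyl group on C3 and the furan ring on C9. The ring double bond lies between C3 and C9. The furan ring therefore stands on an alkene carbon bonded directly to the carbonyl carbon C4, and the methyl group stands on the alkene carbon bonded to the methylene carbon C7. The oxygen, the methyl carbon and the furan atoms take on no new neighbour. A bond's progress is the share made of its change in Wiberg bond order from end to end of the path; the energies, electronic, in the gas phase, at B3LYP-D3(BJ)/def2-SVP, count from the complex of the two partners. The barrier comes to 26.8 kcal/mol, the reaction energy to -40.0 kcal/mol. The saddle point has C7-C3 at 2.57 Å (bond order 0.24) and C4-C9 at 1.70 Å (bond order 0.62). On the mean the two forming bonds have come 43% of their way at the saddle point; the 39 steps of its class computed alike show a median of 42%, eight of ten between 29% and 46%: this step lies inside that span. Cut in two at their median reaction energy, -40.0 kcal/mol, these steps part so: the more downhill half has its saddle points at a median of 36%, the other half at 45%: in this class the bonds have come less far at the saddle points of the more downhill steps; this step is of the more downhill half. From class to class: of the 154 classes computed alike, the third whose median reaction energies are the most downhill (-108.0 kcal/mol to -35.0 kcal/mol) has its classes' saddle points at a median of 26%, the middle third 39%, the third at the uphill end (-10.0 kcal/mol to +38.3 kcal/mol) 51%; this step's class, at -40.0 kcal/mol, is of the first third; for related steps textbooks know this direction, the more downhill the earlier the saddle point, as the Hammond postulate. Over the steps of this step's class the bond in C7-C3's place is the further along at the saddle point in 0 of every 100, the one in C4-C9's place in 97; in 3 the two are level or no call can be made; in this step C4-C9 is the further along. Eight of ten or more of the steps of this step's class keep within 13 points of its median; allow for as much on a next step of the class; less far the more downhill that next step is.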